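Looking at `CC(C)(C)O[C:8]([CH2:5][O:4][CH:3]=[CH2:7])=[CH2:9]>>CC(C)(C)O[C:8](=[CH2:5])[CH2:9][CH2:7][CH:3]=[O:4]`, which bonds have to change, and how high is the barrier for that change?

C7-C9 is the bond to be made and O4-C5 is the bond to be broken, so let us find those atoms in the reactant. Read it along its chain. C9 is a methylene end, joined by a double bond to C8. C8 carries the tert-butoxy group through that group's oxygen, and it is joined by a single bond to C5. C5 is a methylene carbon bound to O4, the ether oxygen. O4 is bound to C3, and C3 is joined by a double bond to C7, the other methylene end. So the chain has a double bond at each end, with C5 and O4 between them, and C9 and C7 are its two terminal carbons.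

Now read the product, `[CH2:5]=[C:8]([CH2:9][CH2:7][CH:3]=[O:4])OC(C)(C)C`. C7 and C9 are bonded, which gives an unbroken run of carbons from C8 through C9 and C7 to C3. C3 carries O4 as an aldehyde oxygen, and C5 has become a methylene end on C8. The tert-butoxy group stands on C8 on both sides of the arrow. Each double bond of the reactant has shifted by one atom: the one at C8 now reaches C5, and the one at C3 now reaches O4.

At the transition state these atoms form a ring of six atoms, in the shape of a boat. Going round it, one meets C9, C8, C5, O4, C3 and C7, and every edge of that ring is a bond that changes.

Each number in a solvent rests on single points at the gas-phase geometries, in electronic energy at B3LYP-D3(BJ)/def2-SVP, and is set against the gas phase; the barrier is counted from the minimum at the reactant end of the path; up to 0.5 kcal/mol counts as about the same. For this boat-shaped saddle point the calculation finds a barrier of 30.7 kcal/mol in the gas phase. The conductor-like model lowers the barrier by 0.6 kcal/mol in acetonitrile and lowers it by 0.3 kcal/mol in toluene: the second counts as about the same as in the gas phase. SMD lowers the barrier by 0.6 kcal/mol in acetonitrile and lowers it by 0.7 kcal/mol in toluene. Which of the two continuum models is used, the conductor-like one or SMD, moves the barrier by no more than 0.5 kcal/mol for either solvent. By charge is meant the IAO charge. The labelled atoms are the vinyl carbons C3 and C7, the ether oxygen O4, the methylene carbon C5, and C8 and C9 of the other double bond; at them C7-C9 forms, O4-C5 breaks, C3-O4 rises to a double bond, C5-C8 rises to a double bond, C7-C3 drops to a single bond and C8-C9 drops to a single bond. The labelled atoms bear about as much charge, whatever its sign, at the transition state as at the reactant end of the path. Of every 100 steps computed alike whose labelled atoms bear about as much charge, signs aside, at the transition state, acetonitrile in the conductor-like model lowers the barrier in 54, leaves it about the same in 33 and raises it in 13: this step is one of the 54 with the lower barrier; in SMD acetonitrile lowers this step's barrier.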